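At the reactant end of the path every bond of the bicycle is still in place, and the molecule is a lactone bridged across a ring of six carbons. The step runs `CCOC(=O)[C:8]1=[CH:5][C@H:6]2[C:1](=O)[O:9][C@@H:7]1[C:11](C(F)(F)F)=[CH:3]2>>O=[C:1]=[O:9].CCOC(=O)[c:8]1[cH:7][c:11](C(F)(F)F)[cH:3][cH:6][cH:5]1`. As drawn, from left to right, this step is a retro-Diels-Alder loss of carbon dioxide from the bicyclic adduct of a 2-pyrone and an alkyne.

Take the reactant atom by atom. C6 and C7 are the two bridgeheads, each carrying one hydrogen, and three bridges of two atoms each run between them. One bridge is C5 and C8, joined by a double bond: C8 carries the ethyl ester group and C5 carries a hydrogen. Another is C3 and C11, also joined by a double bond: C11 carries the trifluoromethyl group and C3 carries a hydrogen. The remaining bridge is the lactone link. C1 is a carbonyl carbon with its own doubly bonded oxygen, tied to C6 on one side and to O9 on the other, and O9 is tied to C7. The neighbours of C7 are therefore the two carbons with substituents, C8 with the ester and C11 with the trifluoromethyl group. The neighbours of C6 are the two carbons with hydrogens, C5 and C3.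

Counting round C6, C5, C8, C7, C11 and C3 gives a six-membered ring with two double bonds. The lactone bridge closes two further six-membered rings, one through each carbon bridge.

Two bonds break in this step, and none forms: C6-C1 and C7-O9. These are the two bonds that hold the lactone bridge to the bridgeheads. C1 and O9 leave with the carbonyl oxygen as carbon dioxide, and C1-O9 rises to a double bond. The six carbons remain as a benzene ring, with hydrogens on C5, C6, C3 and C7. In that ring C7 stands between the carbon bearing the ester and the carbon bearing the trifluoromethyl group, which places the two groups meta to each other. Neither group has an atom in a bond that breaks.

At B3LYP-D3(BJ)/def2-SVP in the gas phase: electronic energies, counted from the minimum at the reactant end of the path; a bond's progress is the share made of its change in Wiberg bond order between the path's two ends. The barrier comes to 14.8 kcal/mol, the reaction energy to -53.2 kcal/mol. The saddle point in numbers: C6-C1 1.80 Å (bond order 0.59) and C7-O9 1.88 Å (bond order 0.48). The 372 steps of its class, computed alike, have a median of 39% for how far the two breaking bonds have come at the saddle point, and eight of ten lie between 36% and 41%; here it is 40% on the mean: this step lies at the upper edge of that span, within a point of its end. Of these steps the half with a reaction energy of -53.4 kcal/mol or under has its saddle points at a median of 39%, the other half at 39%: within a point of each other: in this class the two halves do not part; this step is of the less downhill half. Three classes, computed alike and ordered by their median reaction energies, each with that median and, behind it, the median of how far the bonds have come at its saddle points: this step's class, 372 steps: -53.4 kcal/mol, 39%; a 1,3-dipolar cycloaddition of a diazo compound to a carbonyl group, 71 steps: -10.6 kcal/mol, 42%; a [3,3]-sigmatropic shift of an allylic azide (Winstein rearrangement), 72 steps: +3.5 kcal/mol, 52%. Of every 100 steps of this step's class 0 have the bond in C6-C1's place further along at the saddle point, 83 the one in C7-O9's place, and in 17 the two are level or no call can be made; for this step no call can be made. On a next step of this step's class allow for 3 points to either side of the class's median: eight of ten or more of its steps lie within that.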